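What is actually on the drawing, before anything is claimed about it? The step reads `C[C:5]1=[CH:1][C@H:11]2[CH2:9][CH2:8][C@@H:4]1[C:6](C#N)=[C:3]2C>>C[c:5]1[cH:4][c:6](C#N)[c:3](C)[cH:11][cH:1]1.[CH2:8]=[CH2:9]`. C4 and C11 are the two bridgeheads, and each carries one hydrogen. Beside C4 stand C5, with a methyl group, and C6, with the cyano group. Beside C11 stand C1, with one hydrogen, and C3, with the second methyl group. The third bridge is made of the two methylene carbons: C8 sits on C4 and C9 sits on C11. The six carbons C1, C5, C4, C6, C3 and C11 form a ring with two drawn double bonds, C1-C5 and C6-C3.

What has to change can be read from the two sides. C4-C8 breaks, C11-C9 breaks, and C8-C9 rises to a double bond in the ethene that leaves. The six-membered ring remains, now as the arene `Cc1ccc(C)c(C#N)c1`. As drawn, from left to right, this step is a retro-Diels-Alder loss of an alkene from a bicyclooctadiene to an arene.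

None of this tells us what the step costs, and a sceptic wants two things known. How high is the saddle point, and does that number hold its value from one level to another? The saddle point and the minima on both sides were optimised at B3LYP-D3(BJ)/def2-SVP, in the gas phase; each other level named here is a single point on those geometries. Barriers are counted from the reactant at its lowest located minimum; unless something else is named they are given in electronic energy, in the gas phase, at B3LYP-D3(BJ)/def2-SVP.

How high, then? The optimisation level itself gives a barrier of 31.8 kcal/mol at B3LYP-D3(BJ)/def2-SVP in the gas phase, in electronic energy, above the reactant at its lowest located minimum. And what separates the two sides of the drawing? The calculation finds a 3.9 kcal/mol reaction energy at B3LYP-D3(BJ)/def2-SVP in the gas phase, in electronic energy, between the separate, relaxed molecules of the two sides.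

What does a second level say? Take the one that shares its basis set with the geometry's own level, which yields a barrier of 33.1 kcal/mol at B3LYP/def2-SVP//B3LYP-D3(BJ)/def2-SVP in the gas phase, in electronic energy, above the reactant at its lowest located minimum. Its figure for the two sides is a -3.5 kcal/mol reaction energy at B3LYP/def2-SVP//B3LYP-D3(BJ)/def2-SVP in the gas phase, in electronic energy, between the separate, relaxed molecules of the two sides. Going from B3LYP-D3(BJ)/def2-SVP to B3LYP/def2-SVP//B3LYP-D3(BJ)/def2-SVP, in electronic energy in the gas phase, raises the barrier, counted from the reactant at its lowest located minimum, by 1.3 kcal/mol.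

What happens when the basis set is exchanged and the rest of the name is kept? This level yields a barrier of 31.4 kcal/mol at B3LYP-D3(BJ)/6-31G(d)//B3LYP-D3(BJ)/def2-SVP in the gas phase, in electronic energy, above the reactant at its lowest located minimum, together with a 3.8 kcal/mol reaction energy at B3LYP-D3(BJ)/6-31G(d)//B3LYP-D3(BJ)/def2-SVP in the gas phase, in electronic energy, between the separate, relaxed molecules of the two sides. Going from B3LYP-D3(BJ)/def2-SVP to B3LYP-D3(BJ)/6-31G(d)//B3LYP-D3(BJ)/def2-SVP, in electronic energy in the gas phase, moves the barrier, counted from the reactant at its lowest located minimum, by 0.4 kcal/mol, which counts as about the same.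

Two levels remain, and they share one basis set. What does the next name bring? Here the calculation arrives at a barrier of 34.7 kcal/mol at M06-2X/def2-TZVP//B3LYP-D3(BJ)/def2-SVP in the gas phase, in electronic energy, above the reactant at its lowest located minimum, and for the two sides at a 3.5 kcal/mol reaction energy at M06-2X/def2-TZVP//B3LYP-D3(BJ)/def2-SVP in the gas phase, in electronic energy, between the separate, relaxed molecules of the two sides. Going from B3LYP-D3(BJ)/def2-SVP to M06-2X/def2-TZVP//B3LYP-D3(BJ)/def2-SVP, in electronic energy in the gas phase, raises the barrier, counted from the reactant at its lowest located minimum, by 2.9 kcal/mol.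

And the last name on the list? It delivers a barrier of 37.8 kcal/mol at ωB97M-V/def2-TZVP//B3LYP-D3(BJ)/def2-SVP in the gas phase, in electronic energy, above the reactant at its lowest located minimum, beside a 6.6 kcal/mol reaction energy at ωB97M-V/def2-TZVP//B3LYP-D3(BJ)/def2-SVP in the gas phase, in electronic energy, between the separate, relaxed molecules of the two sides. Going from B3LYP-D3(BJ)/def2-SVP to ωB97M-V/def2-TZVP//B3LYP-D3(BJ)/def2-SVP, in electronic energy in the gas phase, raises the barrier, counted from the reactant at its lowest located minimum, by 6.0 kcal/mol.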